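In `FC(F)(F)c1cccc([N:8]=[N+:1]=[N-:3])c1.COC(=O)[C:5]#[N:2]>>COC(=O)[c:5]1[n:8](-c2cccc(C(F)(F)F)c2)[n:1][n:3][n:2]1`, the azide nitrogen N8 is bonded to a benzene ring, and that ring carries a trifluoromethyl group meta to N8. The opposite end of the azide, N3, bears no substituent, and N1 stands between the two. In the nitrile, C5 carries the methyl ester group and N2 is the unsubstituted end of the triple bond. As drawn, from left to right, this step is a 1,3-dipolar cycloaddition of an organic azide to a nitrile. Two bonds form, N8-C5 and N3-N2. The ring of the product `COC(=O)c1nnnn1-c1cccc(C(F)(F)F)c1` has five atoms, four nitrogens and one carbon, and the benzene ring and the ester group are bonded to adjacent ring atoms.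

A barrier for this step needs a stated zero and a stated way of computing the energy. How high does the saddle point stand above its starting minimum? Does that height change when the energy is evaluated by other methods on unchanged structures? And what happens to it when a continuum solvent is added?

For the energies, what follows is electronic energy at ωB97M-V/def2-TZVP on geometries from B3LYP-D3(BJ)/def2-SVP in the gas phase wherever nothing else is named, with each barrier counted from the complex of the two partners. The saddle point of this step lies at a 29.1 kcal/mol barrier in electronic energy above the complex of the two partners at ωB97M-V/def2-TZVP//B3LYP-D3(BJ)/def2-SVP in the gas phase. That figure is one of several for the same saddle point. In the next comparison the structures stay as they are, and the energy evaluation alone is exchanged. The barrier in electronic energy above the complex of the two partners in the gas phase, always with the saddle point and the minima on both sides as optimised at B3LYP-D3(BJ)/def2-SVP, comes to 25.9 kcal/mol at B3LYP-D3(BJ)/def2-SVP, 24.5 kcal/mol at B3LYP-D3(BJ)/6-31G(d), 24.5 kcal/mol at PBE0-D3(BJ)/def2-SVP, 28.6 kcal/mol at ωB97X-D/def2-SVP and 29.1 kcal/mol at ωB97M-V/def2-TZVP. Each of these can also be set beside the method that produced the structures. Taking the shifts in turn, set against B3LYP-D3(BJ)/def2-SVP, B3LYP-D3(BJ)/6-31G(d)//B3LYP-D3(BJ)/def2-SVP lowers the barrier, counted from the complex of the two partners, by 1.4 kcal/mol, both in electronic energy in the gas phase. Next, set against B3LYP-D3(BJ)/def2-SVP, PBE0-D3(BJ)/def2-SVP//B3LYP-D3(BJ)/def2-SVP lowers the barrier, counted from the complex of the two partners, by 1.4 kcal/mol, both in electronic energy in the gas phase. Third, set against B3LYP-D3(BJ)/def2-SVP, ωB97X-D/def2-SVP//B3LYP-D3(BJ)/def2-SVP raises the barrier, counted from the complex of the two partners, by 2.7 kcal/mol, both in electronic energy in the gas phase.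

Two solvents and two continuum models make four further cases. Going from the gas phase to a conductor-like polarizable continuum model of acetonitrile at B3LYP-D3(BJ)/def2-SVP, in electronic energy, moves the barrier, counted from the complex of the two partners, by 0.7 kcal/mol, which counts as about the same. With the other model of the same solvent, going from the gas phase to the SMD (solvation model based on density) continuum model of acetonitrile at B3LYP-D3(BJ)/def2-SVP, in electronic energy, lowers the barrier, counted from the complex of the two partners, by 1.9 kcal/mol. For the toluene pair, going from the gas phase to a conductor-like polarizable continuum model of toluene at B3LYP-D3(BJ)/def2-SVP, in electronic energy, moves the barrier, counted from the complex of the two partners, by 0.3 kcal/mol, which counts as about the same, and going from the gas phase to the SMD (solvation model based on density) continuum model of toluene at B3LYP-D3(BJ)/def2-SVP, in electronic energy, lowers the barrier, counted from the complex of the two partners, by 1.9 kcal/mol.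

There remains the question of where the step leads. The step shows a reaction energy of -26.7 kcal/mol in electronic energy between the minima at the two ends of the path at ωB97M-V/def2-TZVP//B3LYP-D3(BJ)/def2-SVP in the gas phase. The calculation finds a reaction energy of -22.2 kcal/mol in electronic energy between the minima at the two ends of the path at B3LYP-D3(BJ)/def2-SVP in the gas phase.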